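I start from the drawing: `CO/C=C/[CH:6]=[CH:8]\[CH:1]=[C:9](\OC)[CH3:2]>>CO/C=C/[CH2:6]/[CH:8]=[CH:1]\[C:9](OC)=[CH2:2]`. C2 is a methyl carbon, and it sits on C9. C9 also bears a methoxy group. C6 stands at the other end of the diene, and it carries a vinyl arm that ends in a second methoxy group. As drawn, from left to right, this step is a [1,5]-sigmatropic hydrogen shift. I can read the changes straight off the two sides. H2-C2 breaks and H2-C6 forms. C2-C9 rises to a double bond, and so does C1-C8. C9-C1 drops to a single bond, and so does C8-C6.

What would this cost? The forecaster reasoned from the price of moving a hydrogen along a bare pentadiene chain. It reasoned that the strong carbon-hydrogen bond would make that move costly. The methoxy group on C9 should soften the H2-C2 bond, and it should ease the delocalized transition state. The conjugation through C6 should spread the radical-like character at the receiving end. So the barrier was expected to sit below that of the bare chain. The forecaster reasoned that the product would lose a conjugative link at a saturated C6. It expected the new terminal methylene at C2 to be less stabilized than the trisubstituted alkene at C9. Those two changes should make the step uphill.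

Now I need energies. Unless something else is named, an energy here is an electronic energy at ωB97M-V/def2-TZVP on geometries from B3LYP-D3(BJ)/def2-SVP in the gas phase, and a barrier is counted from the reactant at its lowest located minimum. The calculation gives a 47.5 kcal/mol barrier in electronic energy above the reactant at its lowest located minimum at ωB97M-V/def2-TZVP//B3LYP-D3(BJ)/def2-SVP in the gas phase. The blind forecast of 35.0 kcal/mol for the barrier in electronic energy above the reactant at its lowest located minimum at ωB97M-V/def2-TZVP//B3LYP-D3(BJ)/def2-SVP in the gas phase was 12.5 kcal/mol too low.

That is one number for this saddle point, and I go on to the other kinds of energy. I take zero-point energy next, which leaves a 44.5 kcal/mol barrier in electronic energy with zero-point energy above the reactant at its lowest located minimum at ωB97M-V/def2-TZVP//B3LYP-D3(BJ)/def2-SVP in the gas phase. Enthalpy comes with a 43.7 kcal/mol barrier in enthalpy above the reactant at its lowest located minimum at ωB97M-V/def2-TZVP//B3LYP-D3(BJ)/def2-SVP in the gas phase. For free energy I begin with the harmonic treatment, and I get a 45.8 kcal/mol barrier in free energy (harmonic, 1 atm) above the reactant at its lowest located minimum at ωB97M-V/def2-TZVP//B3LYP-D3(BJ)/def2-SVP in the gas phase. The other standard state brings a 45.8 kcal/mol barrier in free energy (harmonic, 1 M) above the reactant at its lowest located minimum at ωB97M-V/def2-TZVP//B3LYP-D3(BJ)/def2-SVP in the gas phase.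

The treatment of low modes after Grimme gives each vibration an entropy between that of a harmonic oscillator and that of a free rotor, the softer the vibration the closer to the rotor, while zero-point energy and enthalpy stay harmonic. With that treatment I have a 45.5 kcal/mol barrier in free energy (low modes after Grimme, 1 atm) above the reactant at its lowest located minimum at ωB97M-V/def2-TZVP//B3LYP-D3(BJ)/def2-SVP in the gas phase. Changing the standard state once more gives a 45.5 kcal/mol barrier in free energy (low modes after Grimme, 1 M) above the reactant at its lowest located minimum at ωB97M-V/def2-TZVP//B3LYP-D3(BJ)/def2-SVP in the gas phase.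

Now I keep the structures and change the method. Keeping the structures of the saddle point and of the minima on both sides as B3LYP-D3(BJ)/def2-SVP gave them, the barrier in electronic energy above the reactant at its lowest located minimum in the gas phase is 46.1 kcal/mol at B3LYP-D3(BJ)/def2-SVP, 47.3 kcal/mol at B3LYP-D3(BJ)/def2-TZVP, 47.3 kcal/mol at ωB97X-D/6-311+G(d,p), 47.9 kcal/mol at ωB97X-D/def2-TZVP and 47.5 kcal/mol at ωB97M-V/def2-TZVP. I set each against the geometry's own level. In electronic energy in the gas phase, the change from B3LYP-D3(BJ)/def2-SVP to B3LYP-D3(BJ)/def2-TZVP//B3LYP-D3(BJ)/def2-SVP raises the barrier, counted from the reactant at its lowest located minimum, by 1.2 kcal/mol. In electronic energy in the gas phase, the change from B3LYP-D3(BJ)/def2-SVP to ωB97X-D/6-311+G(d,p)//B3LYP-D3(BJ)/def2-SVP raises the barrier, counted from the reactant at its lowest located minimum, by 1.2 kcal/mol. In electronic energy in the gas phase, the change from B3LYP-D3(BJ)/def2-SVP to ωB97X-D/def2-TZVP//B3LYP-D3(BJ)/def2-SVP raises the barrier, counted from the reactant at its lowest located minimum, by 1.8 kcal/mol.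

Last, I look at where the step leads. I get a reaction energy in electronic energy between the minima at the two ends of the path at B3LYP-D3(BJ)/def2-SVP in the gas phase that comes to 13.9 kcal/mol. I also get a reaction energy in electronic energy between the minima at the two ends of the path at ωB97M-V/def2-TZVP//B3LYP-D3(BJ)/def2-SVP in the gas phase that comes to 11.0 kcal/mol. I also find a reaction energy in electronic energy between the separate, relaxed molecules of the two sides at ωB97M-V/def2-TZVP//B3LYP-D3(BJ)/def2-SVP in the gas phase that comes to 8.1 kcal/mol. The blind forecast of 6.0 kcal/mol for the reaction energy in electronic energy between the separate, relaxed molecules of the two sides at ωB97M-V/def2-TZVP//B3LYP-D3(BJ)/def2-SVP in the gas phase was 2.1 kcal/mol too low.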